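The 4-pyridyl member: `Cl[B:5](Cl)[CH2:7]/[CH:4]=[CH:6]/c1ccncc1>>Cl[B:5](Cl)[C@@H:6](c1ccncc1)[CH:4]=[CH2:7]`. The cyanomethyl member: `N#CC/[CH:6]=[CH:4]/[CH2:7][B:5](Cl)Cl>>N#CC[C@H:6]([CH:4]=[CH2:7])[B:5](Cl)Cl`. As drawn, from left to right, either reaction is a 1,3-borotropic shift of an allylboron compound.

Same in both: a boron atom, B5, carries two chlorines and is bonded to the methylene carbon C7; C7 is bonded to C4, and C4 is double-bonded to C6, with the double bond drawn trans. Each reactant is an allylic dichloroborane. The bond changes are shared as well. B5-C6 forms and B5-C7 breaks. C7-C4 rises to a double bond, and C4-C6 drops to a single bond. Both chlorines stay on B5.

The one group that is changed is the substituent on C6. It stands directly on a reacting atom, the carbon that gains the bond to B5. In the 4-pyridyl member it is a pyridine ring, joined through the carbon opposite the ring nitrogen. In the cyanomethyl member it is a methylene group bonded to C6 and carrying a cyano group.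

In each product, C6 bears B5, a hydrogen, C4 and the member's own group. C4 and C7 make up a vinyl group with C7 as its methylene end, and C6 is a stereocentre, drawn as one enantiomer.

No structure is optimised anew in the solvent model: the geometries are the gas-phase ones; either member's barrier starts from the reactant at its lowest located minimum; all barriers here are electronic energies from one level, B3LYP-D3(BJ)/def2-SVP; gaps of 1.0 kcal/mol or less are left uncalled.

The barriers in the gas phase are 26.0 kcal/mol for the 4-pyridyl member and 24.7 kcal/mol for the cyanomethyl member: the cyanomethyl member has the lower barrier, by 1.3 kcal/mol.

In a conductor-like polarizable continuum model of acetonitrile one finds a barrier of 23.1 kcal/mol for the 4-pyridyl member and of 22.1 kcal/mol for the cyanomethyl member: the two lie 1.0 kcal/mol apart, too close to call.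

The change from the gas phase to the conductor-like model of acetonitrile moves the 4-pyridyl member's barrier by -2.9 kcal/mol and the cyanomethyl member's by -2.6 kcal/mol; with its sign, as the cyanomethyl member's barrier less the 4-pyridyl member's, the gap reads -1.3 kcal/mol and then -1.0 kcal/mol: a move of 0.3 kcal/mol.

Taking the counted pairs of the class together, 130 pairs of 95 reactions, the median size of a barrier's move is 2.6 kcal/mol, that of a gap's move 0.3 kcal/mol; 0.5 kcal/mol or less is the move of eight gaps in ten; of the 88 pairs whose gap is called in the gas phase, the order in the conductor-like model of acetonitrile is the same in 82, the reverse in none and too close to call in 6; this pair is among those counted.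

With a further pair of the class in view, the gap in the conductor-like model of acetonitrile is usually found within 0.5 kcal/mol of the gap in the gas phase; the barriers themselves move at least twice as far: 2.6 kcal/mol in the median against 0.3 kcal/mol; what is counted is what the change of medium does to a pair's gap, not the error of the continuum model.

The gap of this pair moves by 0.3 kcal/mol, which lies within the 0.5 kcal/mol that covers eight cases of ten; the cyanomethyl member has the lower barrier in the gas phase; in the conductor-like model of acetonitrile the two are too close to call.

How often such an estimate holds was counted on some computed cases of the class; for further cases it may hold less often.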